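`COC(=O)[C:11]1=[C:1](C(C)=O)[C@H:3]2[CH:6]=[CH:9][C@@H:4]1[CH2:5][CH2:2]2`

Start with what you can read off the drawing. The ester group sits on C11 and the acetyl group on C1, and these two carbons share a double bond. C1 is joined to the bridgehead C3, and C11 to the bridgehead C4. A second double bond, C6-C9, links the two bridgeheads on the other side, and the two-carbon bridge C5-C2 joins them as well. Here is the reaction as drawn: `COC(=O)[C:11]1=[C:1](C(C)=O)[C@H:3]2[CH:6]=[CH:9][C@@H:4]1[CH2:5][CH2:2]2>>COC(=O)[c:11]1[c:1](C(C)=O)[cH:3][cH:6][cH:9][cH:4]1.[CH2:5]=[CH2:2]`.

Which bonds must go? C3-C2 and C4-C5 break, and C5-C2 rises to a double bond as the bridge leaves.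

As drawn, from left to right, this step is a retro-Diels-Alder loss of an alkene from a bicyclooctadiene to an arene.

What would you expect from these structures? The forecaster reasoned that the new arene would be the driving force. It reasoned that the ester and acetyl groups would gain conjugation with that ring, and it expected the step to run clearly downhill. The forecaster pictured both bonds to the bridge going in one concerted cyclic transition state. The forecaster expected the barrier to lie below that of a fragmentation with no arene to gain, and it thought the two groups would soften the transition state.

How high is the barrier, then? What follows is electronic energy at ωB97M-V/def2-TZVP on geometries from B3LYP-D3(BJ)/def2-SVP in the gas phase wherever nothing else is named, with each barrier counted from the reactant at its lowest located minimum. The calculation finds a barrier of 35.3 kcal/mol in electronic energy above the reactant at its lowest located minimum at ωB97M-V/def2-TZVP//B3LYP-D3(BJ)/def2-SVP in the gas phase.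

The blind forecast of 34.0 kcal/mol for the barrier in electronic energy above the reactant at its lowest located minimum at ωB97M-V/def2-TZVP//B3LYP-D3(BJ)/def2-SVP in the gas phase lies 1.3 kcal/mol under the calculated value and counts as a hit.

Now go through the kinds of energy, one at a time. Zero-point energy brings you to a barrier of 32.6 kcal/mol in electronic energy with zero-point energy above the reactant at its lowest located minimum at ωB97M-V/def2-TZVP//B3LYP-D3(BJ)/def2-SVP in the gas phase. Enthalpy comes next, with a barrier of 32.9 kcal/mol in enthalpy above the reactant at its lowest located minimum at ωB97M-V/def2-TZVP//B3LYP-D3(BJ)/def2-SVP in the gas phase. For free energy you have a barrier of 32.5 kcal/mol in free energy (harmonic, 1 atm) above the reactant at its lowest located minimum at ωB97M-V/def2-TZVP//B3LYP-D3(BJ)/def2-SVP in the gas phase. Switch the standard state and you have a barrier of 32.5 kcal/mol in free energy (harmonic, 1 M) above the reactant at its lowest located minimum at ωB97M-V/def2-TZVP//B3LYP-D3(BJ)/def2-SVP in the gas phase.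

What does the treatment of low modes after Grimme do? It gives each vibration an entropy between that of a harmonic oscillator and that of a free rotor, the softer the vibration the closer to the rotor. With this treatment you have a barrier of 32.4 kcal/mol in free energy (low modes after Grimme, 1 atm) above the reactant at its lowest located minimum at ωB97M-V/def2-TZVP//B3LYP-D3(BJ)/def2-SVP in the gas phase. The other standard state gives a barrier of 32.4 kcal/mol in free energy (low modes after Grimme, 1 M) above the reactant at its lowest located minimum at ωB97M-V/def2-TZVP//B3LYP-D3(BJ)/def2-SVP in the gas phase.

From where do you count? The minimum at the reactant end of the path is a starting point of its own, and from it you have a barrier of 35.2 kcal/mol in electronic energy above the minimum at the reactant end of the path at ωB97M-V/def2-TZVP//B3LYP-D3(BJ)/def2-SVP in the gas phase.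

Where does the step lead? The path has a reaction energy in electronic energy between the minima at the two ends of the path at ωB97M-V/def2-TZVP//B3LYP-D3(BJ)/def2-SVP in the gas phase that comes to 1.6 kcal/mol. It also has a reaction energy in electronic energy between the minima at the two ends of the path at B3LYP-D3(BJ)/def2-SVP in the gas phase that comes to -3.5 kcal/mol. The separate molecules show a reaction energy in electronic energy between the separate, relaxed molecules of the two sides at ωB97M-V/def2-TZVP//B3LYP-D3(BJ)/def2-SVP in the gas phase that comes to 4.9 kcal/mol.

The blind forecast of -22.0 kcal/mol for the reaction energy in electronic energy between the separate, relaxed molecules of the two sides at ωB97M-V/def2-TZVP//B3LYP-D3(BJ)/def2-SVP in the gas phase lies 26.9 kcal/mol under the calculated value.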